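`CC(=O)[N-:4]/[N+:9](C)=[N:3]/C.FC(F)[C:7]#[CH:5]`

Notes to self, azimine plus alkyne. The bonds change in a ring of five atoms: N3, N9 and N4 from one partner, C7 and C5 from the other. The reaction as drawn is `CC(=O)[N-:4]/[N+:9](C)=[N:3]/C.FC(F)[C:7]#[CH:5]>>CC(=O)[N:4]1[N:9](C)[N:3](C)[C:7](C(F)F)=[CH:5]1`.

The step drawn here, read from left to right, is a 1,3-dipolar cycloaddition of an azimine to an alkyne.

Take the left partner, `C/[N:3]=[N+:9](\C)[N-:4]C(C)=O`, atom by atom. It is a chain of three nitrogens. N4 carries the acetyl group and the formal negative charge. N9, in the middle, carries a methyl group and the formal positive charge. N3 carries the other methyl group and is drawn with a double bond to N9. The right partner, `[CH:5]#[C:7]C(F)F`, has a carbon-carbon triple bond between C7 and C5. C7 bears the difluoromethyl group, and C5 bears a hydrogen.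

Now the drawn product, `CC(=O)[N:4]1[CH:5]=[C:7](C(F)F)[N:3](C)[N:9]1C`. Going round its ring, N4 is joined to C5, C5 to C7 by a double bond, C7 to N3, N3 to N9, and N9 back to N4. The acetyl group stays on N4, and each methyl group stays on its nitrogen. The drawn product carries no formal charges. Two bonds form: N3-C7 and N4-C5. N3-N9 drops to a single bond, and C7-C5 drops to a double bond.

That leaves three open questions. How high is the barrier? Where on the path does the transition state lie? And do the bonds change together or one after the other?

Some conventions need fixing here. Energies are given in electronic energy at B3LYP-D3(BJ)/def2-SVP in the gas phase, unless something else is named, and a barrier is counted from the complex of the two partners. For the bonds, the charges are IAO charges and the bond orders are of Wiberg's kind, in the IAO basis.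

Start with the position of the saddle point. The transition state comes at 42% of the stretch of the path in which the bonds change. The pairs to watch there are N3 with C7 and N4 with C5, the atoms that end up bonded. 42% into the stretch of the path in which the bonds change, the electronic energy at B3LYP-D3(BJ)/def2-SVP in the gas phase stands at 14.3 kcal/mol above the complex of the two partners; N3-C7 is 2.22 Å long (bond order 0.30), N4-C5 is 2.11 Å long (0.34). Judged by how far the bond changes have come, the transition state is early.

On to the height of that point. The climb comes out as a 14.3 kcal/mol barrier in electronic energy above the complex of the two partners at B3LYP-D3(BJ)/def2-SVP in the gas phase. Beside it stands a 17.1 kcal/mol barrier in electronic energy above the complex of the two partners at ωB97M-V/def2-TZVP//B3LYP-D3(BJ)/def2-SVP in the gas phase.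

Next, the sequence of the bond changes. Along the path the bonds change in one stage. For the two new bonds, N3-C7 reaches half of its change at 60% of the stretch of the path in which the bonds change, and N4-C5 reaches half of its change at 55% of that stretch.

The same two pairs are worth one more look, this time close to the end of the stretch. 99% into the stretch of the path in which the bonds change, the electronic energy at B3LYP-D3(BJ)/def2-SVP in the gas phase stands at 32.9 kcal/mol below the complex of the two partners; N3-C7 is 1.47 Å long (bond order 1.05), N4-C5 is 1.48 Å long (0.98).

The point at 99% of that stretch is not the path's end: its energy stands 17.3 kcal/mol above the minimum at the product end of the path. The step has a reaction energy of -50.2 kcal/mol in electronic energy between the minima at the two ends of the path at B3LYP-D3(BJ)/def2-SVP in the gas phase.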